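The question is which bonds change in `N#CC[N:2]=[N+:6]=[N-:5].CO[C:9]#[CH:8]>>CO[c:9]1[n:2](CC#N)[n:6][n:5][cH:8]1` and what barrier this step has.

The step drawn here, read from left to right, is a 1,3-dipolar cycloaddition of an azide to an alkyne.

Two bonds have to be made, N2-C9 and N5-C8, and no bond has to be broken outright. Three bonds give up bond order: N2-N6, N6-N5 and C9-C8. The azide is `N#CC[N:2]=[N+:6]=[N-:5]`, a chain of three nitrogen atoms. N2 is one end of that chain: it carries the cyanomethyl group, a methylene carbon bearing the cyano group, and it is doubly bonded to N6. N6 is the middle atom, with a formal positive charge and a double bond to each neighbour. N5 is the other end, with a formal negative charge and no substituent. The alkyne is `CO[C:9]#[CH:8]`, methoxyacetylene. Its two carbons are joined by the triple bond C9-C8. C9 carries the methoxy group through its oxygen, and C8, the terminal carbon, carries a hydrogen atom. The new bonds link the ends of the two molecules: N2, the substituted end of the azide, goes to C9, the substituted carbon of the alkyne, and N5, the free end, goes to C8, the carbon bearing hydrogen. At the saddle point the reacting atoms N2, N6, N5, C8 and C9 form a ring of five atoms. The product, `CO[c:9]1[cH:8][n:5][n:6][n:2]1CC#N`, holds a new five-membered triazole ring, closed by N2-C9 and N5-C8. In it N2 bears the cyanomethyl group, C9 the methoxy group and C8 its hydrogen, N6 and N5 bear no substituent, and the formal charges are gone.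

The geometries come from B3LYP-D3(BJ)/def2-SVP; the barriers, electronic energies in the gas phase, count from the separated molecules. This step's barrier is 19.2 kcal/mol at M06-2X/def2-TZVP and 16.6 kcal/mol at ωB97M-V/def2-TZVP: it moves by -2.6 kcal/mol. In its class, 131 steps computed alike, the same change comes to -2.7 kcal/mol in the median and to between -3.2 kcal/mol and -2.3 kcal/mol in eight of ten: this step lies inside that span. A next step of this class computed alike: its barrier at M06-2X/def2-TZVP plus the class's median, give or take 0.5 kcal/mol, is what to expect at ωB97M-V/def2-TZVP: it held in eight of ten or more of these steps. This step's own sum, 16.5 kcal/mol, misses its barrier at ωB97M-V/def2-TZVP by 0.1 kcal/mol: within the allowance; taken as it is, the barrier at M06-2X/def2-TZVP misses that at ωB97M-V/def2-TZVP by 2.6 kcal/mol; this step is itself among the 131 steps counted.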